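`C=C(N)[C:6](O)([C:2]#N)[C-:8]=[NH2+:1]`

Student: When I quote a barrier for this cyano shift, how far does the number depend on the level that I name with it?

Tutor: Let us look at the bonds before any number. C8-C2 forms and C6-C2 breaks, and these are the two bonds that are made and broken as drawn. In the reactant `C=C(N)[C:6](O)([C:2]#N)[C-:8]=[NH2+:1]`, C6 bears the hydroxyl group, the aminovinyl group, the cyano carbon C2 and the carbon C8. C8 is drawn with a negative formal charge and a double bond to N1, which carries the positive formal charge. In the product `C=C(N)/[C:6](O)=[C:8](/[C:2]#N)[NH2:1]`, the cyano group stands on C8. So C2 moves from C6 to the neighbouring atom C8. The drawing changes at two further places. C8-N1 drops to a single bond, which leaves a plain amino group on C8 and removes both formal charges. C6-C8 rises to a double bond.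

At the saddle point, three of the four labelled atoms form a ring, and one bond that changes lies outside that ring.

The saddle point and the minima on both sides of it were optimised at B3LYP-D3(BJ)/def2-SVP. Every other level is a single point on those geometries. Two things are open. How high is the barrier at each level? How many kilocalories per mole separate each of the other levels from the geometry's own?

An energy needs its convention, which is this: barriers are counted from the minimum at the reactant end of the path; unless something else is named they are given in electronic energy, in the gas phase, at B3LYP-D3(BJ)/def2-SVP.

Now the barriers, one level after another. For the migration of C2, on the geometries optimised at B3LYP-D3(BJ)/def2-SVP, the saddle point's and those of the minima on both sides, the barrier in electronic energy above the minimum at the reactant end of the path in the gas phase comes to 27.5 kcal/mol at B3LYP-D3(BJ)/def2-SVP, 27.2 kcal/mol at B3LYP/def2-SVP, 29.9 kcal/mol at M06-2X/def2-TZVP and 31.6 kcal/mol at ωB97M-V/def2-TZVP.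

The reaction energies come next. The geometry's own level has a -41.0 kcal/mol reaction energy in electronic energy between the minima at the two ends of the path at B3LYP-D3(BJ)/def2-SVP in the gas phase. With the dispersion term left out, the calculation gives a -41.7 kcal/mol reaction energy in electronic energy between the minima at the two ends of the path at B3LYP/def2-SVP//B3LYP-D3(BJ)/def2-SVP in the gas phase. The third level yields a -38.6 kcal/mol reaction energy in electronic energy between the minima at the two ends of the path at M06-2X/def2-TZVP//B3LYP-D3(BJ)/def2-SVP in the gas phase. The fourth comes out with a -35.7 kcal/mol reaction energy in electronic energy between the minima at the two ends of the path at ωB97M-V/def2-TZVP//B3LYP-D3(BJ)/def2-SVP in the gas phase.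

Then the shifts against the geometry's own level, in the same order. As for the dispersion term, at B3LYP-D3(BJ)/def2-SVP, in electronic energy, the D3(BJ) dispersion term moves the barrier, counted from the minimum at the reactant end of the path, by 0.3 kcal/mol, which counts as about the same. For the third level, in electronic energy in the gas phase, the change from B3LYP-D3(BJ)/def2-SVP to M06-2X/def2-TZVP//B3LYP-D3(BJ)/def2-SVP raises the barrier, counted from the minimum at the reactant end of the path, by 2.4 kcal/mol. For the fourth, in electronic energy in the gas phase, the change from B3LYP-D3(BJ)/def2-SVP to ωB97M-V/def2-TZVP//B3LYP-D3(BJ)/def2-SVP raises the barrier, counted from the minimum at the reactant end of the path, by 4.1 kcal/mol.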